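The bonds to make and break come straight off the drawing: `COc1ccc(/[N:4]=[C:7](\C)[CH-:2][N+:5]#[C:1]C)cc1>>COc1ccc(-[n:4]2[c:1](C)[n:5][cH:2][c:7]2C)cc1`. One new bond forms, C1-N4, and no bond breaks outright. C7-N4 drops to a single bond and C2-C7 rises to a double bond. C1-N5 starts out drawn as a triple bond, and it drops to a double bond as it stays in place as a ring bond.

Walk along the open chain. N4 carries the methoxyphenyl group, C7 a methyl group, C2 one hydrogen, and C1 the other methyl group. C2 bears the formal negative charge and N5 the formal positive one. N4 and C1 stand at the two ends of that chain, so joining them closes a ring of five atoms: N4, C1, N5, C2 and C7. The product carries no formal charges.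

As drawn, from left to right, this step is a ring closure of a C-imidoyl nitrile ylide to an imidazole.

The saddle point and the minima on both sides were optimised at B3LYP-D3(BJ)/def2-SVP, and every other level here is a single point on those geometries. How much does it cost to take this closure over its saddle point? And if a colleague quotes the figure at another level, how far apart are the two numbers?

The level is B3LYP-D3(BJ)/def2-SVP in the gas phase and the energies are given in electronic energy, unless something else is named; a barrier is counted from the minimum at the reactant end of the path.

The first change keeps the functional's name and swaps the basis set. Going from B3LYP-D3(BJ)/def2-SVP to B3LYP-D3(BJ)/6-31G(d)//B3LYP-D3(BJ)/def2-SVP, in electronic energy in the gas phase, moves the barrier, counted from the minimum at the reactant end of the path, by 0.2 kcal/mol, which counts as about the same.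

The second change replaces both functional and basis set. Going from B3LYP-D3(BJ)/def2-SVP to ωB97M-V/def2-TZVP//B3LYP-D3(BJ)/def2-SVP, in electronic energy in the gas phase, moves the barrier, counted from the minimum at the reactant end of the path, by 0.4 kcal/mol, which counts as about the same.

The third is another change of both. Going from B3LYP-D3(BJ)/def2-SVP to ωB97X-D/6-311+G(d,p)//B3LYP-D3(BJ)/def2-SVP, in electronic energy in the gas phase, moves the barrier, counted from the minimum at the reactant end of the path, by 0.0 kcal/mol, which counts as about the same.

Now the barriers themselves, for anyone who wants the figures in hand. The ring closure has a 1.3 kcal/mol barrier in electronic energy above the minimum at the reactant end of the path at B3LYP-D3(BJ)/def2-SVP in the gas phase. The same saddle point has a 1.1 kcal/mol barrier in electronic energy above the minimum at the reactant end of the path at B3LYP-D3(BJ)/6-31G(d)//B3LYP-D3(BJ)/def2-SVP in the gas phase. Then comes a 0.9 kcal/mol barrier in electronic energy above the minimum at the reactant end of the path at ωB97M-V/def2-TZVP//B3LYP-D3(BJ)/def2-SVP in the gas phase. The list closes with a 1.3 kcal/mol barrier in electronic energy above the minimum at the reactant end of the path at ωB97X-D/6-311+G(d,p)//B3LYP-D3(BJ)/def2-SVP in the gas phase.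

One more question for anyone planning around this step: how much energy separates the ylide from the imidazole? The path from one to the other carries a -58.4 kcal/mol reaction energy in electronic energy between the minima at the two ends of the path at B3LYP-D3(BJ)/def2-SVP in the gas phase. The same two minima carry a -58.8 kcal/mol reaction energy in electronic energy between the minima at the two ends of the path at B3LYP-D3(BJ)/6-31G(d)//B3LYP-D3(BJ)/def2-SVP in the gas phase. Then comes a -65.9 kcal/mol reaction energy in electronic energy between the minima at the two ends of the path at ωB97M-V/def2-TZVP//B3LYP-D3(BJ)/def2-SVP in the gas phase. The list closes with a -65.0 kcal/mol reaction energy in electronic energy between the minima at the two ends of the path at ωB97X-D/6-311+G(d,p)//B3LYP-D3(BJ)/def2-SVP in the gas phase.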